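In `CCO[C@@:7]1(C)[CH:6]=[CH:9][S:2]1>>CCO/[C:7](C)=[CH:6]/[CH:9]=[S:2]`, S2-C7 breaks, S2-C9 rises to a double bond, C6-C7 rises to a double bond, and C9-C6 drops to a single bond. As drawn, from left to right, this step is a four-electron ring opening of a 2H-thiete. The reactant is a ring of four atoms, S2, C7, C6 and C9, with its double bond between C6 and C9. C7 is a stereocentre: besides S2 and C6 it bears an ethoxy group and a methyl group. C6 and C9 each carry one hydrogen. The product is an open chain in which S2 is terminal, the sulfur of a thioaldehyde group at C9, and C7 is now an alkene carbon and no stereocentre, its ethoxy group trans to C9 across the new double bond. On geometries from B3LYP-D3(BJ)/def2-SVP throughout: electronic energies in the gas phase, with barriers from the reactant at its lowest located minimum. The barrier of this step: 8.3 kcal/mol at B3LYP-D3(BJ)/def2-SVP; 14.3 kcal/mol at ωB97M-V/def2-TZVP; the move, +6.0 kcal/mol. In its class 106 steps are computed alike, median move +6.3 kcal/mol; between +5.5 kcal/mol and +7.8 kcal/mol fall eight of ten moves: this step lies inside that span. On a next step computed alike the B3LYP-D3(BJ)/def2-SVP barrier and the class's median together estimate the barrier that ωB97M-V/def2-TZVP would give, allowance 1.5 kcal/mol: for eight of ten or more of the counted steps the allowance was enough. On this step itself the barrier at B3LYP-D3(BJ)/def2-SVP lies 6.0 kcal/mol from the one at ωB97M-V/def2-TZVP; the median added brings it to 14.6 kcal/mol, 0.3 kcal/mol away: within the allowance. This step is one of the 106 steps counted.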